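What has to be made and what has to be broken in `CC[C:4]1=[C:8](OC)[CH2:9][O:7][C:2](=O)[CH2:5]1>>CC[C:4]([C:8](OC)=[CH2:9])=[CH2:5].O=[C:2]=[O:7]`? Two bonds break, C5-C2 and C9-O7. The other changes are changes of order: C5-C4 rises to a double bond, C8-C9 rises to a double bond, O7-C2 rises to a double bond, and C4-C8 drops to a single bond. Before trusting any number, a sceptic reads the reactant, `CC[C:4]1=[C:8](OC)[CH2:9][O:7][C:2](=O)[CH2:5]1`, atom by atom. Its ring has six atoms: C4, C8, C9, O7, C2 and C5. The ethyl group stands on C4, the methoxy group on C8, and C2 carries the carbonyl oxygen outside the ring. The carbons C5, C4, C8 and C9 remain as the diene `C=C(CC)C(=C)OC`, while C2 leaves with O7 and the carbonyl oxygen as `O=C=O`.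

As drawn, from left to right, this step is a retro-hetero-Diels-Alder loss of carbon dioxide from a 3,6-dihydro-2-pyranone to a diene.

What has to be known next is the height of the barrier, and that height belongs to a level. The saddle point and the minima on both sides were optimised at B3LYP-D3(BJ)/def2-SVP, and every other level here is a single point on those geometries. So the open questions are these: how high is the barrier at the geometry's own level, what is the energy of the whole step, and how far do those numbers differ at the other levels?

Unless something else is named, an energy here is an electronic energy at B3LYP-D3(BJ)/def2-SVP in the gas phase, and a barrier is counted from the reactant at its lowest located minimum.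

For the height, the calculation gives a 36.4 kcal/mol barrier in electronic energy above the reactant at its lowest located minimum at B3LYP-D3(BJ)/def2-SVP in the gas phase. And the step as a whole? Its two sides are separated by a reaction energy of -1.3 kcal/mol in electronic energy between the separate, relaxed molecules of the two sides at B3LYP-D3(BJ)/def2-SVP in the gas phase.

Can one basis set be taken on trust? The next level to question differs from the first in its basis set alone. This single point yields a 34.1 kcal/mol barrier in electronic energy above the reactant at its lowest located minimum at B3LYP-D3(BJ)/def2-TZVP//B3LYP-D3(BJ)/def2-SVP in the gas phase. Going from B3LYP-D3(BJ)/def2-SVP to B3LYP-D3(BJ)/def2-TZVP//B3LYP-D3(BJ)/def2-SVP, in electronic energy in the gas phase, lowers the barrier, counted from the reactant at its lowest located minimum, by 2.4 kcal/mol. For the whole step it has a reaction energy of -7.2 kcal/mol in electronic energy between the separate, relaxed molecules of the two sides at B3LYP-D3(BJ)/def2-TZVP//B3LYP-D3(BJ)/def2-SVP in the gas phase.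

One level remains to be asked, with the basis set of the second level and another functional. What does it say of the same saddle point? The answer is a 44.1 kcal/mol barrier in electronic energy above the reactant at its lowest located minimum at M06-2X/def2-TZVP//B3LYP-D3(BJ)/def2-SVP in the gas phase. And how far does that stand from the geometry's own level? Going from B3LYP-D3(BJ)/def2-SVP to M06-2X/def2-TZVP//B3LYP-D3(BJ)/def2-SVP, in electronic energy in the gas phase, raises the barrier, counted from the reactant at its lowest located minimum, by 7.7 kcal/mol. That leaves the energy of the step, which comes to a reaction energy of -3.1 kcal/mol in electronic energy between the separate, relaxed molecules of the two sides at M06-2X/def2-TZVP//B3LYP-D3(BJ)/def2-SVP in the gas phase.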